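Two bonds have to be made in `[N-:9]=[N+:1]=[O:4].COc1ccc(C[C:6]#[CH:2])cc1>>COc1ccc(C[c:6]2[o:4][n:1][n:9][cH:2]2)cc1`: O4-C6 and N9-C2, and none of the drawn connections between atoms is broken. As drawn, from left to right, this step is a 1,3-dipolar cycloaddition of nitrous oxide to an alkyne. On the left stand two separate molecules. Nitrous oxide, `[N-:9]=[N+:1]=[O:4]`, is an open chain of three atoms: N9 at one end, N1 in the middle, O4 at the other end. As drawn, N9 carries a formal negative charge and N1 a formal positive one. The alkyne, `[CH:2]#[C:6]Cc1ccc(OC)cc1`, has its triple bond at the end of a carbon chain: C2 is the terminal carbon and bears a hydrogen, while C6 bears a methylene group. That methylene leads to a benzene ring with a methoxy group para to it. On the right stands one molecule, `COc1ccc(C[c:6]2[cH:2][n:9][n:1][o:4]2)cc1`, and every atom of the two reactants is in it. Its five-membered ring runs O4, N1, N9, C2, C6 and back to O4: one oxygen, two nitrogens, two carbons. O4-C6 joins the oxygen end of the chain to the carbon that bears the methylene, and N9-C2 joins the nitrogen end to the carbon that bears the hydrogen. O4-N1 is drawn double on the left and drops to a single bond in a Kekulé drawing of the ring. C6-C2 is a triple bond on the left and a ring bond on the right. The product carries no formal charge. Everything here is at B3LYP-D3(BJ)/def2-SVP in the gas phase, the geometries and harmonic frequencies too; for both reaction energies the reactant side's energy is taken off the product side's: a difference between the separate, relaxed molecules of the two sides; the class is one in which two molecules become one; free energies are for ideal gases at 298.15 K, each species at 1 atm. A correction of +14.9 kcal/mol leads from this step's reaction energy of -47.4 kcal/mol in electronic energy to -32.5 kcal/mol in free energy. +12.5 kcal/mol is the entropy term by itself: two freely moving molecules have become one, which trades translation and rotation for vibration; the remaining +2.4 kcal/mol of the correction comes from zero-point energy and thermal enthalpy. Over all 22,021 computed steps in which two molecules become one, whatever their class, none larger than 28 non-hydrogen atoms, the median correction is +18.1 kcal/mol, four in five from +16.1 kcal/mol to +19.7 kcal/mol; for a step whose class is not counted, that gives: electronic reaction energy plus 18.1 kcal/mol, margin 2.0 kcal/mol. The margin is too narrow for some kinds of joining, though, whose correction is only about 15 kcal/mol. +15.6 kcal/mol is the median correction of 56 counted steps of this one class; four in five of them lie from +14.5 kcal/mol to +16.6 kcal/mol; this step's own correction lies inside that range. The finer rule puts the reaction energy in free energy of a further step of the class at its electronic reaction energy plus 15.6 kcal/mol, margin 1.1 kcal/mol, that range's farthest reach from its median; both margins are on the correction between the two kinds of energy, neither on the level's own error. Worked on this step, the rule by the count of molecules gives -29.3 kcal/mol; computed: -32.5 kcal/mol; 3.2 kcal/mol apart, outside the count's margin of 2.0 kcal/mol. By the class's rule the estimate is -47.4 kcal/mol plus 15.6 kcal/mol, or -31.8 kcal/mol: a gap of 0.7 kcal/mol to the computed -32.5 kcal/mol, inside that rule's margin of 1.1 kcal/mol; the nearer estimate is the class's.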